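`C[N:3]([NH:2][C:4](N)=O)[CH3:6]`

A: Begin with the ring. Five atoms carry the change: C4, N2, N3, C6 and H6. In the reactant `C[N:3]([NH:2][C:4](N)=O)[CH3:6]` four bonds link them in a chain, from C4 to N2, on to N3, on to C6, and from there to H6. The two ends of that chain, C4 and H6, are the atoms that are to be joined.

B: What leaves, and what stays?

A: C4 is the carbonyl carbon, and it keeps its oxygen and its amino group. The products are `N[CH:4]=O`, which holds C4 and H6, and `[H]/[N:2]=[N+:3](/C)[CH2-:6]`, which holds N2, N3 and C6. Read the changes off the drawings. C4-H6 forms. C6-H6 breaks. N2-C4 breaks.

B: In the drawn product N3 has a formal positive charge and C6 a formal negative one, and the bond from N3 to N2 is drawn double. Three bonds form or break as drawn, then. My questions are these. Where on the path does the transition state lie? Which of the three bonds has come how far there? And how high is the barrier?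

A: Two conventions, then we walk. Charges are IAO charges and bond orders are Wiberg bond orders in the IAO basis. For the rest, energies are given in electronic energy at B3LYP-D3(BJ)/def2-SVP in the gas phase, unless something else is named, and a barrier is counted from the minimum at the reactant end of the path.

B: Take a point in the opening part of the stretch. I want to see the carbonyl carbon and its link to N2, and where H6 stands.

A: The calculation gives that at 25% of the stretch of the path in which the bonds change the electronic energy at B3LYP-D3(BJ)/def2-SVP in the gas phase is 33.6 kcal/mol above the minimum at the reactant end of the path, with C4-H6 at 2.24 Å (bond order 0.02), C6-H6 at 1.12 Å (0.92), N2-C4 at 1.82 Å (0.75).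

B: Now the hydrogen itself. Where is it shared between its two carbons, and is that the top of the path?

A: According to the calculation, the transition state comes at 66% of the stretch of the path in which the bonds change. For the two bonds to H6, at the transition state, C4-H6 and C6-H6 are about equally far along.

B: And the bond to N2, set against the bond that gives up the hydrogen?

A: There the calculation says that at the transition state, N2-C4 is further along than C6-H6.

B: Does the path rest anywhere between the ends?

A: The path runs in one stage, and judged by how far the bond changes have come, the transition state is central.

B: Then the height.

A: The calculation gives a barrier of 68.3 kcal/mol in electronic energy above the minimum at the reactant end of the path at B3LYP-D3(BJ)/def2-SVP in the gas phase. With the second functional on the same geometry it gives a barrier of 72.7 kcal/mol in electronic energy above the minimum at the reactant end of the path at ωB97M-V/def2-TZVP//B3LYP-D3(BJ)/def2-SVP in the gas phase.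

B: Go on to the product end. I want to look at the two fragments, at the distance from N2 to C4, and at what is left between C6 and H6.

A: Close to the end of the stretch the calculation finds that at 97% of the stretch of the path in which the bonds change the electronic energy at B3LYP-D3(BJ)/def2-SVP in the gas phase is 50.3 kcal/mol above the minimum at the reactant end of the path, with C4-H6 at 1.11 Å (bond order 0.84), C6-H6 at 1.90 Å (0.06), N2-C4 at 2.50 Å (0.07).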